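`COC(=O)O[C@@H:9](C)[C:6](=O)[CH:4]=[N+:8]=[N-:5]>>COC(=O)O[C@@H:9](C)[CH:4]=[C:6]=O.[N:8]#[N:5]`

`C[C@@H:9](C1OCCO1)[C:6](=O)[CH:4]=[N+:8]=[N-:5]>>C[C@@H:9](C1OCCO1)[CH:4]=[C:6]=O.[N:8]#[N:5]`

The two reactions drawn here belong to one class: read from left to right, each is a Wolff rearrangement.

The single change between the two structures is the group on C9. In the methoxycarbonyloxy member, C9 bears an oxygen atom that leads to a carbonyl group capped by a methoxy group. In the 1,3-dioxolan-2-yl member, C9 is bonded instead to a ring carbon that stands between the two oxygen atoms of a five-membered ring. The rest of the drawing is common to both members. Each molecule is a diazo ketone in which C9 also carries a methyl group and a hydrogen atom and is bonded to the carbonyl carbon C6. C6 is bonded to C4, which bears one hydrogen atom and the diazo unit, with N8 attached to C4 and N5 at the end of the chain. In both reactions C4-N8 breaks, C9-C6 breaks and the new bond C9-C4 forms, while C6-C4 rises to a double bond and N8-N5 to a triple bond. The changed group therefore sits directly on C9, an atom that loses one bond and gains another, and it stays attached to C9 throughout. The products of each reaction are a ketene, in which C4 carries C9 and C6 keeps its oxygen atom, and dinitrogen, made up of N8 and N5.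

Both kinds of energy are computed on one set of geometries, optimised at B3LYP-D3(BJ)/def2-SVP, with the harmonic frequencies from there; which barrier is the lower is said only for gaps over 1.0 kcal/mol; for either member a barrier is the height above the reactant at its lowest located minimum; the level B3LYP-D3(BJ)/def2-SVP and the gas phase apply to every barrier here; 298.15 K and 1 atm, ideal gas, are the conditions of the free energies.

For the methoxycarbonyloxy member the barrier in electronic energy is 44.7 kcal/mol, for the 1,3-dioxolan-2-yl member it is 43.2 kcal/mol; the 1,3-dioxolan-2-yl member's is the lower by 1.5 kcal/mol.

The barriers in free energy are 41.1 kcal/mol for the methoxycarbonyloxy member and 36.9 kcal/mol for the 1,3-dioxolan-2-yl member; the gap is 4.2 kcal/mol, and the lower barrier is the 1,3-dioxolan-2-yl member's.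

The change from electronic energy to free energy moves the methoxycarbonyloxy member's barrier by -3.6 kcal/mol and the 1,3-dioxolan-2-yl member's by -6.3 kcal/mol: the gap (the 1,3-dioxolan-2-yl member's barrier less the methoxycarbonyloxy member's) goes from -1.5 kcal/mol to -4.2 kcal/mol and so moves by 2.7 kcal/mol.

With 65 pairs of 69 reactions of this class counted, a single barrier moves by a median of 5.0 kcal/mol, the gap of a pair by a median of 1.0 kcal/mol, signs left aside; eight of ten gaps stay within 1.9 kcal/mol; 24 of the pairs have a gap that is called in electronic energy: in free energy the order is kept in 16 of these, turned round in 1 and too close to call in 7; the class's count takes in this pair too.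

Turning to a further pair of the class, the gap in free energy is usually found within 1.9 kcal/mol of the gap in electronic energy; a single barrier is another matter: its median move, 5.0 kcal/mol, is at least twice the gap's, 1.0 kcal/mol; none of these numbers says how accurate the harmonic treatment is.

With 2.7 kcal/mol, the move of this pair's gap lies beyond the allowance of 1.9 kcal/mol; the order of the two holds, with the 1,3-dioxolan-2-yl member the lower in electronic energy as in free energy.

How often such an estimate holds was counted on some computed cases of the class; for further cases it may hold less often.

With the geometries unchanged, a better level, ωB97M-V/def2-TZVP, gives electronic barriers of 36.2 kcal/mol for the methoxycarbonyloxy member and 31.6 kcal/mol for the 1,3-dioxolan-2-yl member.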